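Every bond stays in place on both sides of this step, and start and end are drawn alike: `[n:4]1([C@@H:3]2[CH2:6][CH2:5][CH2:2][N:1](C(=O)C=C)[CH2:7]2)c2c(c(N)ncn2)c(c1)-c1sc2c(c1)cc(cc2OC)C`. You asked what this ring pays to move, so read the drawing first. N1 carries the acryloyl group, and the path C2-C5-C6-C3-C7 leads back to N1, with the fused pyrrole and pyrimidine rings attached to C3 through N4 and the benzothiophene farther out. The step is a piperidine ring moving out of its chair. The moving atoms are the ring's own, and the answer below comes from a single method. The neural network potential OrbMol v2 produced the coordinates and energies. Now fix the two ends of the path. In the chair, N4 on C3 is equatorial. A chair stands at the start and a twist-boat at the end.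

The forecaster reasoned that the crest had to be half-chair-like or envelope-like, with several adjacent ring bonds eclipsed, as in a plain carbocycle of this size. N1, held flat by its link to the carbonyl, seemed to offer softer torsions about N1-C2 and N1-C7, which was taken to trim the crest a little. Against that stood the strain between the carbonyl or vinyl group and the hydrogens on C2 and C7, which persisted as those carbons moved. The main eclipsing penalty was placed along C5-C6 and C6-C3. The large group on C3 was thought to resist passing the hydrogens on C6 and C7, yet to stay pseudo-equatorial and turn a little about C3-N4. The benzothiophene was treated as a spectator. The forecaster judged that softening and penalty nearly cancelled, leaving a barrier about equal to the parent ring's, perhaps slightly above it.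

Now follow the ring through the calculation. The ring's puckering amplitude is 0.57 Å in the chair, 0.59 Å at the top and 0.75 Å in the twist-boat. The potential was trained to match ωB97M-V/def2-TZVPD. At the top the angle sum at N1 comes to 360°; it is about 355° in the chair and about 360° in the twist-boat. Energies are gas-phase electronic energy, measured from the starting minimum. To answer you, the ring crosses a saddle point 5.8 kcal/mol above the start. A single starting conformer stands behind the barrier. The guess for the barrier, 10.5 kcal/mol, turned out 4.7 kcal/mol too high. End minus start is 0.8 kcal/mol, too little to call one the lower. The opposite chair lies beyond this step and was not calculated.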